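`F[C:5]([CH:1]=[CH2:3])=[CH2:6].C[N:9]=[O:4]`

Two bonds have to be made in this step: C6-N9 forms and C3-O4 forms. They join the terminal carbons of the diene `C=CC(=C)F`, labelled `F[C:5]([CH:1]=[CH2:3])=[CH2:6]`, to the two ends of the nitrogen-oxygen double bond of `C[N:9]=[O:4]`. Within the diene, C6-C5 drops to a single bond and C1-C3 drops to a single bond, while C5-C1 rises to a double bond. N9-O4 drops to a single bond. The product `C[N:9]1[CH2:6][C:5](F)=[CH:1][CH2:3][O:4]1` is a ring of six atoms in which the fluorine stays on C5 and the methyl group stays on N9. At the saddle point the reacting atoms form a ring of six atoms, and the arrangement treated is the exo one.

The structures say which bonds change; they give no height for the climb. How high is the barrier, and how firmly does one figure stand once the same saddle point is evaluated in another way? A convention is needed before any energy is quoted: what follows is electronic energy at ωB97M-V/def2-TZVP on geometries from B3LYP-D3(BJ)/def2-SVP in the gas phase wherever nothing else is named, with each barrier counted from the separated molecules. For this cycloaddition the calculation yields a barrier of 23.0 kcal/mol in electronic energy above the separated molecules at ωB97M-V/def2-TZVP//B3LYP-D3(BJ)/def2-SVP in the gas phase.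

What do other levels of theory make of the same geometries? Set side by side, keeping the structures of the saddle point and of the minima on both sides as B3LYP-D3(BJ)/def2-SVP gave them, the barrier in electronic energy above the separated molecules in the gas phase is 12.8 kcal/mol at B3LYP-D3(BJ)/def2-SVP, 18.1 kcal/mol at B3LYP/6-31G(d), 16.4 kcal/mol at B3LYP-D3(BJ)/def2-TZVP, 20.3 kcal/mol at ωB97X-D/6-311+G(d,p) and 23.0 kcal/mol at ωB97M-V/def2-TZVP. Each entry can also be referred to the level that produced the geometries. For the variant of that functional in the other double-zeta basis, going from B3LYP-D3(BJ)/def2-SVP to B3LYP/6-31G(d)//B3LYP-D3(BJ)/def2-SVP, in electronic energy in the gas phase, raises the barrier, counted from the separated molecules, by 5.3 kcal/mol (this shift includes the effect of dropping the dispersion correction). With the functional kept and the basis set changed, going from B3LYP-D3(BJ)/def2-SVP to B3LYP-D3(BJ)/def2-TZVP//B3LYP-D3(BJ)/def2-SVP, in electronic energy in the gas phase, raises the barrier, counted from the separated molecules, by 3.6 kcal/mol. With a range-separated functional, going from B3LYP-D3(BJ)/def2-SVP to ωB97X-D/6-311+G(d,p)//B3LYP-D3(BJ)/def2-SVP, in electronic energy in the gas phase, raises the barrier, counted from the separated molecules, by 7.4 kcal/mol.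

What remains is the medium, treated by continuum models on the same structures. For toluene in the conductor-like description, going from the gas phase to a conductor-like polarizable continuum model of toluene at B3LYP-D3(BJ)/def2-SVP, in electronic energy, moves the barrier, counted from the separated molecules, by 0.1 kcal/mol, which counts as about the same. In the density-based description of that solvent, going from the gas phase to the SMD (solvation model based on density) continuum model of toluene at B3LYP-D3(BJ)/def2-SVP, in electronic energy, moves the barrier, counted from the separated molecules, by 0.7 kcal/mol, which counts as about the same. For acetonitrile, going from the gas phase to a conductor-like polarizable continuum model of acetonitrile at B3LYP-D3(BJ)/def2-SVP, in electronic energy, moves the barrier, counted from the separated molecules, by 0.2 kcal/mol, which counts as about the same. Finally, going from the gas phase to the SMD (solvation model based on density) continuum model of acetonitrile at B3LYP-D3(BJ)/def2-SVP, in electronic energy, lowers the barrier, counted from the separated molecules, by 1.3 kcal/mol.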